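`C[C@@H:5]1[CH:4]=[C:6](c2cccc(F)c2)[CH2:3][C:2](=O)[O:9]1`

Notes for later, on one ring and one saddle point. Start with the drawing. A six-membered lactone ring runs through O9, the carbonyl carbon C2, the methylene C3, the alkene carbons C6 and C4, and C5. C5 bears a methyl group and the ring oxygen O9, while C6 bears a fluorophenyl group and sits next to C3. The step as drawn is `C[C@@H:5]1[CH:4]=[C:6](c2cccc(F)c2)[CH2:3][C:2](=O)[O:9]1>>C/[CH:5]=[CH:4]\[C:6](c1cccc(F)c1)=[CH2:3].O=[C:2]=[O:9]`. The step drawn here, read from left to right, is a retro-hetero-Diels-Alder loss of carbon dioxide from a 3,6-dihydro-2-pyranone to a diene. C3-C2 breaks and C5-O9 breaks, which frees carbon dioxide and leaves the diene.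

The forecaster reasoned that both bonds should break in one pericyclic event. It thought the aryl group on C6 and the methyl group on C5 would stabilise partial positive charge in a polarized transition state. The forecaster reasoned that the pi bonds gained in carbon dioxide and the diene should outweigh the two sigma bonds lost. It also expected conjugation of the diene with the aryl ring to help, and it expected a favourable reaction energy.

Now the climb. Unless something else is named, an energy here is an electronic energy at ωB97M-V/def2-TZVP on geometries from B3LYP-D3(BJ)/def2-SVP in the gas phase, and a barrier is counted from the reactant at its lowest located minimum. The calculation arrives at a barrier of 46.6 kcal/mol in electronic energy above the reactant at its lowest located minimum at ωB97M-V/def2-TZVP//B3LYP-D3(BJ)/def2-SVP in the gas phase. The blind forecast of 35.0 kcal/mol for the barrier in electronic energy above the reactant at its lowest located minimum at ωB97M-V/def2-TZVP//B3LYP-D3(BJ)/def2-SVP in the gas phase was 11.6 kcal/mol too low.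

Where does the count start? The minimum at the reactant end of the path is a starting point of its own, and from there the path has a barrier of 46.2 kcal/mol in electronic energy above the minimum at the reactant end of the path at ωB97M-V/def2-TZVP//B3LYP-D3(BJ)/def2-SVP in the gas phase.

Next, the same structures at other levels. On the geometries optimised at B3LYP-D3(BJ)/def2-SVP, the saddle point's and those of the minima on both sides, the barrier in electronic energy above the reactant at its lowest located minimum in the gas phase comes to 40.3 kcal/mol at B3LYP-D3(BJ)/def2-SVP, 37.4 kcal/mol at B3LYP-D3(BJ)/def2-TZVP, 43.3 kcal/mol at PBE0-D3(BJ)/def2-TZVP, 48.1 kcal/mol at ωB97X-D/def2-SVP and 46.6 kcal/mol at ωB97M-V/def2-TZVP. Set against the geometry's own level, in electronic energy in the gas phase, the change from B3LYP-D3(BJ)/def2-SVP to B3LYP-D3(BJ)/def2-TZVP//B3LYP-D3(BJ)/def2-SVP lowers the barrier, counted from the reactant at its lowest located minimum, by 2.9 kcal/mol. Likewise, in electronic energy in the gas phase, the change from B3LYP-D3(BJ)/def2-SVP to PBE0-D3(BJ)/def2-TZVP//B3LYP-D3(BJ)/def2-SVP raises the barrier, counted from the reactant at its lowest located minimum, by 3.0 kcal/mol, and in electronic energy in the gas phase, the change from B3LYP-D3(BJ)/def2-SVP to ωB97X-D/def2-SVP//B3LYP-D3(BJ)/def2-SVP raises the barrier, counted from the reactant at its lowest located minimum, by 7.8 kcal/mol.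

Solvent comes last. Going from the gas phase to a conductor-like polarizable continuum model of acetonitrile at B3LYP-D3(BJ)/def2-SVP, in electronic energy, lowers the barrier, counted from the reactant at its lowest located minimum, by 2.4 kcal/mol, and going from the gas phase to the SMD (solvation model based on density) continuum model of acetonitrile at B3LYP-D3(BJ)/def2-SVP, in electronic energy, lowers the barrier, counted from the reactant at its lowest located minimum, by 1.6 kcal/mol. For the other solvent, going from the gas phase to a conductor-like polarizable continuum model of toluene at B3LYP-D3(BJ)/def2-SVP, in electronic energy, lowers the barrier, counted from the reactant at its lowest located minimum, by 1.2 kcal/mol, and going from the gas phase to the SMD (solvation model based on density) continuum model of toluene at B3LYP-D3(BJ)/def2-SVP, in electronic energy, moves the barrier, counted from the reactant at its lowest located minimum, by 0.7 kcal/mol, which counts as about the same.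

Where does the step lead? The path has a reaction energy of 1.9 kcal/mol in electronic energy between the minima at the two ends of the path at ωB97M-V/def2-TZVP//B3LYP-D3(BJ)/def2-SVP in the gas phase. The same ends show a reaction energy of 1.2 kcal/mol in electronic energy between the minima at the two ends of the path at B3LYP-D3(BJ)/def2-SVP in the gas phase. The products give a reaction energy of 6.0 kcal/mol in electronic energy between the separate, relaxed molecules of the two sides at ωB97M-V/def2-TZVP//B3LYP-D3(BJ)/def2-SVP in the gas phase. The blind forecast of -6.0 kcal/mol for the reaction energy in electronic energy between the separate, relaxed molecules of the two sides at ωB97M-V/def2-TZVP//B3LYP-D3(BJ)/def2-SVP in the gas phase was 12.0 kcal/mol too low.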